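The bonds that have to be made and broken in `CC(C)(c1ccncc1)[C:1]#[CH:3].C[S:6][OH:8]>>CC(C)(c1ccncc1)[C:1](=[CH2:3])[S@@:6](C)=[O:8]` are three: C3-H8 and C1-S6 form, and O8-H8 breaks. One partner is `[CH:3]#[C:1]C(C)(C)c1ccncc1`, a terminal alkyne in which C3 carries the alkyne hydrogen and C1 is joined to a quaternary carbon bearing two methyl groups and a pyridine ring, attached at the ring position opposite the nitrogen. The other partner, the sulfenic acid `C[S:6][OH:8]`, has S6 carrying a methyl group and O8, and O8 carrying H8. The step drawn here, read from left to right, is a syn addition of a sulfenic acid to an alkyne over five centres, giving the vinyl sulfoxide. In the drawn product, `[CH2:3]=[C:1]([S@@:6](C)=[O:8])C(C)(C)c1ccncc1`, the former H8 stands on C3, S6 stands on C1 and keeps its methyl group and O8, and C3-C1, drawn triple in the alkyne, is drawn double, as is S6-O8, drawn single in the sulfenic acid. So H8 passes from O8 to C3, and the sulfur ends up on the alkyne carbon that does not take the hydrogen. What stays open is how high the path climbs, where along it the transition state stands, and how the bonds share out their change.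

For the numbers that follow, the level is B3LYP-D3(BJ)/def2-SVP in the gas phase and the energies are given in electronic energy, unless something else is named; a barrier is counted from the complex of the two partners. By bond order is meant the Wiberg bond order in the IAO basis, by charge the IAO charge.

The bonds to look at along the path are C3-H8, C1-S6 and O8-H8. In the calculation, once 3% of the stretch of the path in which the bonds change lies behind, the electronic energy at B3LYP-D3(BJ)/def2-SVP in the gas phase has come to 5.6 kcal/mol above the complex of the two partners; C3-H8 measures 1.91 Å (bond order 0.07), C1-S6 measures 2.86 Å (0.06), O8-H8 measures 0.98 Å (0.80). Where along this stretch does the transition state lie? The transition state is reached at 56% of the stretch of the path in which the bonds change. How high does the path stand there? The computed climb comes out as a barrier of 15.2 kcal/mol at B3LYP-D3(BJ)/def2-SVP in the gas phase, in electronic energy, above the complex of the two partners. Beside it stands a barrier of 18.4 kcal/mol at ωB97M-V/def2-TZVP//B3LYP-D3(BJ)/def2-SVP in the gas phase, in electronic energy, above the complex of the two partners. How far have the forming and breaking bonds come at that saddle point? The three forming and breaking bonds have made 41% of their change in bond order at the transition state, on average: by that measure (under 40% early, over 60% late) it is central; where it lies on the way, in per cent of the stretch, is another measure. As for the profile, the path runs in one stage.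

The two bonds at H8 are next: do O8-H8 and C3-H8 change together or one after the other? Along the path O8-H8 and C3-H8 change together. Which of the two is further along at the transition state? At the transition state, O8-H8 and C3-H8 are about equally far along. Where along the stretch does each of them reach its midpoint? O8-H8 is half changed at 59% of the stretch of the path in which the bonds change, and C3-H8 is half changed at 59% of that stretch. And the carbon-sulfur bond, C1-S6? C1-S6 is half changed at 57% of that stretch.

On the far side of the transition state the atoms to look at are again H8, C3, O8, S6 and C1. Once 76% of the stretch of the path in which the bonds change lies behind, the electronic energy at B3LYP-D3(BJ)/def2-SVP in the gas phase has come to 2.6 kcal/mol above the complex of the two partners; C3-H8 measures 1.12 Å (bond order 0.80), C1-S6 measures 2.24 Å (0.63), O8-H8 measures 1.67 Å (0.12). From the point at 76% of that stretch the energy has 18.4 kcal/mol yet to fall to the minimum at the product end of the path. The step has a reaction energy of -15.8 kcal/mol at B3LYP-D3(BJ)/def2-SVP in the gas phase, in electronic energy, between the minima at the two ends of the path.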